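`C[C:2]#[N+:3][O-:6].O=C1C=CC(=O)[CH:7]=[C:4]1Cl`

Five atoms make up the ring in which the bonds change: C2, N3 and O6 from one molecule, C4 and C7 from the other. The molecule `C[C:2]#[N+:3][O-:6]` is an open chain, with a methyl group on C2, a triple bond from C2 to N3 and a single bond from N3 to O6. N3 carries a formal positive charge and O6 a formal negative charge. The other molecule, `O=C1C=CC(=O)[CH:7]=[C:4]1Cl`, is a chlorinated para-quinone. Its ring has six carbon atoms, and two of them are carbonyl carbons in para relation. C4 and C7 are the two carbons of one ring double bond. C4 carries the chlorine atom and no hydrogen, C7 carries a hydrogen atom, and each of them is bonded to one carbonyl carbon. The other ring double bond has a hydrogen on each of its carbons and lies on the opposite side of the ring.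

In the reaction, C2 attaches to C4 and O6 attaches to C7: C2-C4 forms and O6-C7 forms in the same step. C2-N3 drops to a double bond and C4-C7 drops to a single bond. The formal charges on N3 and O6 are absent from the drawn product, `C[C:2]1=[N:3][O:6][C@H:7]2C(=O)C=CC(=O)[C@@:4]12Cl`. This product has two rings that share one bond. One of them is the six-membered carbocycle of the quinone. The new ring of five atoms runs from C2 through N3, O6, C7 and C4 back to C2, and the shared bond is C4-C7. The methyl group stays on C2, outside the new ring. The chlorine atom stays on C4, which now bears four non-hydrogen substituents: chlorine, C2, C7 and a carbonyl carbon. The hydrogen atom stays on C7, which now bears O6. Both carbonyl groups and the other ring double bond remain as drawn in the quinone. C4 and C7 are drawn as stereocentres in the product.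

54 reactions that we have computed ourselves make up a card of this reaction's class: each, as drawn, a 1,3-dipolar cycloaddition of a nitrile oxide to an alkene, each with a path that joins its two ends; all of them pair a nitrile oxide with a doubly activated cyclic alkene; of this reaction the same holds, and the card was counted without it. The level is ωB97M-V/def2-TZVP//B3LYP-D3(BJ)/def2-SVP in the gas phase, the energies are electronic, and a barrier counts from the separated molecules. The card's barriers have a median of 7.4 kcal/mol, which is the card's estimate for this reaction; eight of ten lie between 5.1 kcal/mol and 12.6 kcal/mol. The card's test on itself: each member is left out in turn and given the median of the others; the mean absolute error is 2.3 kcal/mol, and 56% of the estimates lie within two kcal/mol. For this reaction the calculation gives a barrier of 10.4 kcal/mol. This barrier lies inside the span in which eight of ten of the card's barriers lie. The estimate missed by 3.0 kcal/mol, too low; that is larger than the card's mean error of 2.3 kcal/mol. At the saddle point, for C2-C4 the card's middle eight tenths run from 2.11 Å to 2.24 Å; the median of all, 2.16 Å, is the estimate; the calculated length, 2.13 Å, lies 0.03 Å from it; for O6-C7 the card's middle eight tenths run from 2.20 Å to 2.38 Å; the median of all, 2.29 Å, is the estimate; the calculated length, 2.16 Å, lies 0.13 Å from it. The estimate makes O6-C7 the longer of the two forming bonds; in the calculation they are equally long to within 0.03 Å. By how far its bonds have changed, this is an early transition state.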